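The question is which bonds change in the step `CC[C-:6]([CH:4]=[CH2:8])[N+:9]#[C:3]C>>CC[C:6]1=[CH:4][CH2:8][C:3](C)=[N:9]1`, how its barrier comes out, and what that says for a next step of its class. C6 carries the formal negative charge and three substituents: an ethyl group, a vinyl group and N9. The vinyl group consists of C4, which is attached to C6 and bears one hydrogen, and C8, a methylene end with two hydrogens. N9 carries the formal positive charge and has no substituent beyond its two carbon neighbours. C3 bears a methyl group, and a triple bond joins it to the nitrogen. The step drawn here, read from left to right, is a 1,5-electrocyclisation of a C-vinyl nitrile ylide.

The atoms that take part form an open chain of five, running C8, C4, C6, N9, C3. Its two ends are the methylene carbon C8 and the methyl-bearing carbon C3, and these two atoms share no bond in the reactant. C3-C8 forms, and it is the one new bond of the step. It joins the ends of the chain, so a ring closes. As drawn, no bond breaks. C6-C4 rises to a double bond. C4-C8 drops to a single bond. C6-N9 is drawn as a single bond on both sides. The triple bond at the nitrogen is a double bond in the product. The product is a neutral five-membered ring of four carbons and one nitrogen, with the ethyl group and the methyl group each on its original carbon and C8 as the ring's methylene carbon.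

On geometries from B3LYP-D3(BJ)/def2-SVP throughout: electronic energies in the gas phase, with barriers from the reactant at its lowest located minimum. This step's barrier is 13.2 kcal/mol at B3LYP-D3(BJ)/def2-SVP and 10.4 kcal/mol at ωB97M-V/def2-TZVP: it moves by -2.8 kcal/mol. Eight of ten of the 65 steps of its class computed alike show a move between -3.4 kcal/mol and -2.3 kcal/mol, with a median of -2.7 kcal/mol: this step lies inside that span. In eight of ten or more of these steps the class's median, added to the barrier at B3LYP-D3(BJ)/def2-SVP, gave the barrier at ωB97M-V/def2-TZVP to within 0.7 kcal/mol: on a next step of the class computed alike allow for that much. For this step the sum is 10.5 kcal/mol and the barrier at ωB97M-V/def2-TZVP 10.4 kcal/mol: 0.1 kcal/mol apart, within the allowance; with nothing added the two barriers lie 2.8 kcal/mol apart; this step is one of the 65 steps counted.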